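The bonds to be made and broken are named by the labels of the reaction as drawn: `C[C:6]([CH:2]=[CH2:3])=[CH2:7].N#C[C:8]#[C:5]C#N>>C[C:6]1=[CH:2][CH2:3][C:8](C#N)=[C:5](C#N)[CH2:7]1`. As drawn, from left to right, this step is a Diels-Alder reaction with an alkyne as the dienophile. Two bonds form, C3-C8 and C7-C5, and each joins an end of the diene to a carbon of the alkyne. No bond breaks outright. The diene, `[CH2:3]=[CH:2][C:6](=[CH2:7])C`, is isoprene: a chain of four carbon atoms, C3, C2, C6 and C7, with the double bonds C3-C2 and C6-C7 joined through the single bond C2-C6. C3 and C7 are its two methylene ends, each with two hydrogens. C2 carries one hydrogen, and C6 carries the methyl group, the one substituent of the diene. The dienophile, `N#C[C:8]#[C:5]C#N`, is dicyanoacetylene: the triple bond C8-C5 with a cyano group on each of its carbons. The two alkyne carbons are alike as drawn, and the molecule has no hydrogen. C3, the end beside C2, bonds to C8. C7, the end beside the methyl-bearing C6, bonds to C5. Within the diene, C3-C2 drops to a single bond, C6-C7 drops to a single bond, and C2-C6 rises to a double bond. Within the dienophile, C8-C5 drops to a double bond. At the saddle point, the reacting atoms C3, C2, C6, C7, C5 and C8 form a ring of six atoms. The product, `C[C:6]1=[CH:2][CH2:3][C:8](C#N)=[C:5](C#N)[CH2:7]1`, has a new ring of six carbon atoms, with C3 and C7 as its two methylene groups, the methyl group on the double bond C2-C6, and a cyano group on each carbon of the double bond C8-C5. In this class two molecules meet at the saddle point; level, geometries and harmonic frequencies: B3LYP-D3(BJ)/def2-SVP, gas phase; both barriers count from the separated molecules. Added here is the change in zero-point energy, the energy that a molecule's vibrations keep even at absolute zero. This reaction's barrier: 10.8 kcal/mol in electronic energy, 11.5 kcal/mol with zero-point energy; the correction is +0.7 kcal/mol. 78 reactions of the class are counted: their median correction is +1.0 kcal/mol, and four of five run from +0.6 kcal/mol to +1.2 kcal/mol. What to try on a further reaction of the class: add 1.0 kcal/mol, allow a margin of 0.4 kcal/mol; at least four cases in five stayed inside that. 10.8 kcal/mol plus 1.0 kcal/mol makes 11.8 kcal/mol; computed: 11.5 kcal/mol; the gap, 0.3 kcal/mol, lies inside the margin.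

How often such an estimate holds was counted on some computed cases of the class; for further cases it may hold less often.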